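We begin at the frontier orbitals of the two molecules on the board, and we name them straight away: partner A is `[CH:8]#[N+:2][N-:3]c1ccccc1`, which bears N2, N3 and C8, and partner B is `[N:6]#[C:5]C(F)(F)F`, which bears C5 and N6. On the left of the board we write the HOMO of partner A at -5.9 eV at B3LYP-D3(BJ)/def2-SVP and the LUMO of partner A at -1.5 eV at B3LYP-D3(BJ)/def2-SVP. On the right go the HOMO of partner B at -10.7 eV at B3LYP-D3(BJ)/def2-SVP and the LUMO of partner B at -0.9 eV at B3LYP-D3(BJ)/def2-SVP. Crossing these levels gives us two gaps. The gap from the HOMO of partner B to the LUMO of partner A at B3LYP-D3(BJ)/def2-SVP, 9.2 eV, is larger than the gap from the HOMO of partner A to the LUMO of partner B at B3LYP-D3(BJ)/def2-SVP, 5.0 eV. Which partner actually gives up electrons on the way to the saddle point? We leave that open for now and draw the whole step: `c1ccc([N-:3][N+:2]#[CH:8])cc1.FC(F)(F)[C:5]#[N:6]>>FC(F)(F)[c:5]1[n:3](-c2ccccc2)[n:2][cH:8][n:6]1`.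

As drawn, from left to right, this step is a 1,3-dipolar cycloaddition of a nitrile imine to a nitrile.

Let us read the structures. In partner A, C8 carries one hydrogen and a triple bond to N2, which bears the formal positive charge. N3 bears the formal negative charge and the phenyl ring. In partner B, C5 carries the trifluoromethyl group and a triple bond to N6. Two bonds form, C8-N6 and N3-C5. The product contains a five-membered ring of three nitrogens and two carbons. So we have questions for the saddle point. How long are the new bonds there? Has one of them come further? What does each partner pay to bend into shape? How high is the climb, and where does the step end?

A word on terms: by bond order is meant the Wiberg bond order in the IAO basis, by charge the IAO charge, at B3LYP-D3(BJ)/def2-SVP. The optimised saddle point has a single imaginary frequency of 312i cm-1 and lengths of 2.20 Å for C8-N6 and 2.25 Å for N3-C5 at the transition state. Its new bonds carry a C8-N6 bond order of 0.24 and an N3-C5 bond order of 0.22. The two old triple bonds stand at a C8-N2 bond order of 2.15 and an N6-C5 bond order of 2.64. In terms of progress, C8-N6 has made 18% of its change in bond order, and N3-C5 has made 17% of its change in bond order. Comparing the two, C8-N6 and N3-C5 are about equally far along at the transition state. And the place of this point on the path? This is an early transition state, and the path has a single stage.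

Now we return to our open question on electrons. Partner A has given up 0.11 e of charge at the transition state, and partner B has taken up 0.11 e of charge at the transition state.

Next we turn to energies. Unless something else is named, an energy here is a free energy (low modes after Grimme, 1 atm) at ωB97M-V/def2-TZVP on geometries from B3LYP-D3(BJ)/def2-SVP in the gas phase, and a barrier is counted from the complex of the two partners. What does the bending cost each partner? The electronic distortion energy of partner A at B3LYP-D3(BJ)/def2-SVP in the gas phase, 12.0 kcal/mol, is larger than that of partner B, 4.7 kcal/mol. Set beside these stands an electronic interaction energy of -16.1 kcal/mol between the two distorted partners at the transition state at B3LYP-D3(BJ)/def2-SVP in the gas phase.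

How high is the climb? The calculation gives an 11.7 kcal/mol barrier in free energy (low modes after Grimme, 1 atm) above the complex of the two partners at ωB97M-V/def2-TZVP//B3LYP-D3(BJ)/def2-SVP in the gas phase. And where does the step end? Its end comes with a reaction energy of -76.3 kcal/mol in free energy (low modes after Grimme, 1 atm) between the minima at the two ends of the path at ωB97M-V/def2-TZVP//B3LYP-D3(BJ)/def2-SVP in the gas phase.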